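Start with what the forecaster could see, and what not. It saw the two drawn molecules, the product, the list of bonds that change, and the method to be used. It saw no energy, no length and no bond order from the calculation. You are in the same position for a moment, so look at the drawing: `O[C:1](O)=[O:5].C[CH:7](N)N>>C[C:7](N)(N)[C:1](O)(O)[OH:5]`.

Who is who? In the naming used from here on, partner A is `C[CH:7](N)N`, which bears C7 and H7, and partner B is `[O:5]=[C:1](O)O`, which bears C1 and O5. The carbon C7 carries a methyl group, two amino groups and the hydrogen H7. The carbon C1 carries two hydroxyl groups and the doubly bonded oxygen O5. In the product, the new bond C7-C1 forms, H7-O5 forms, and C7-H7 breaks. The bond C1-O5 drops to a single bond. Count the reacting atoms, C7, H7, O5 and C1, and you find a ring of four atoms at the transition state.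

How did the forecast run from there? The forecaster reasoned that a four-membered hydrogen transfer is poorly aligned, so that the barrier should be high whatever the substituents are. It thought that the two amino groups on C7 would help by making the hydrogen hydridic and by supporting the carbon that gives it up. The forecaster argued that the two hydroxyl groups would make the carbonyl carbon a reluctant acceptor, and that no helper molecule would be there to relieve the ring. For the geometry, the forecaster pictured the hydrogen partway through its move, with the bond to C7 expected to be clearly stretched. The new carbon-carbon contact should, to the forecaster, still be long at that point. The forecaster concluded that the transition state would be central between reactant and product.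

Now to the calculation, geometry first. What does the four-membered ring look like at the saddle point? The calculation gives lengths of 2.04 Å for C7-C1 and 1.31 Å for H7-O5 and 1.50 Å for C7-H7 at the transition state. For scale, it gives C7-H7 measuring 1.11 Å at the reactant end of the path, and C7-C1 measuring 1.56 Å at the product end of the path. The saddle point has a single imaginary frequency of 1874i cm-1, and in that motion C7-H7 makes up 60% of the stretching of the three forming and breaking bonds in the imaginary mode, while C7-C1 makes up 1% of the stretching of the three forming and breaking bonds in the imaginary mode.

How far has each bond changed? A word on definitions: the charges are IAO charges and the bond orders are of Wiberg's kind, in the IAO basis. By that count, C7-H7 stands at 78% of its change in bond order at the transition state, and C7-C1 stands at 42% of its change in bond order. For the third bond, H7-O5 stands at 34% of its change in bond order. As the calculation has it, on average the three forming and breaking bonds stand at 51% of their change in bond order. Charge moves too: partner A has given up 0.34 e of charge at the transition state.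

How high is the climb? One convention before the energies: unless something else is named, an energy here is an electronic energy at B3LYP-D3(BJ)/def2-SVP in the gas phase, and a barrier is counted from the separated molecules. The calculation splits the climb into parts, and the 45.9 kcal/mol of electronic energy to distort partner A, the 31.6 kcal/mol of electronic energy to distort partner B and the electronic interaction energy of -1.1 kcal/mol between them add up to the barrier of 76.4 kcal/mol in electronic energy above the separated molecules at B3LYP-D3(BJ)/def2-SVP in the gas phase. Other functionals were applied as well, and the same saddle point gives a barrier in electronic energy above the separated molecules in the gas phase of 79.6 kcal/mol at M06-2X/def2-TZVP, 80.4 kcal/mol at ωB97M-V/def2-TZVP and 76.4 kcal/mol at B3LYP-D3(BJ)/def2-SVP.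

That leaves the verdicts, item by item. On the place of the saddle point: the blind forecast that the transition state would be central holds: the saddle point is central. On the breaking bond: the blind forecast of 1.35 Å for C7-H7 at the transition state came out 0.15 Å too short, which counts as a hit. On the carbon-carbon distance: the forecast of 2.20 Å for C7-C1 came out 0.16 Å too long. On the barrier: the blind forecast of 45.0 kcal/mol for the barrier in electronic energy above the separated molecules at B3LYP-D3(BJ)/def2-SVP in the gas phase came out 31.4 kcal/mol too low.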